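`CCC/[C:8](C)=[S+:9]/[O-:2].CCOC(=O)[C:1]#[CH:6]`

The ring in which the bonds change has five atoms: C8, S9, O2, C1 and C6, linked in that sequence and back to C8. These atoms come from two molecules, and the reaction as drawn is `CCC/[C:8](C)=[S+:9]/[O-:2].CCOC(=O)[C:1]#[CH:6]>>CCC[C@:8]1(C)[S:9][O:2][C:1](C(=O)OCC)=[CH:6]1`. As drawn, from left to right, this step is a 1,3-dipolar cycloaddition of a sulfine (a thiocarbonyl oxide) to an alkyne.

Three of the five atoms belong to `CCC/[C:8](C)=[S+:9]/[O-:2]`. There C8 carries a methyl group and a propyl group and is joined by a double bond to S9; S9 carries a formal positive charge, and O2, bonded to it, a formal negative charge. The other two atoms belong to `[CH:6]#[C:1]C(=O)OCC`, a terminal alkyne: C1 carries the ester group, C6 carries the hydrogen, and a triple bond joins them.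

The drawn product is `CCC[C@@:8]1(C)[CH:6]=[C:1](C(=O)OCC)[O:2][S:9]1`. C8-C6 forms, linking the carbon of the sulfine to the hydrogen-bearing end of the alkyne. O2-C1 forms, linking the oxygen to the ester-bearing end. C8-S9 drops to a single bond, and C6-C1 drops to a double bond. The drawing of the product shows neither formal charge any more. C8 keeps its methyl and propyl groups, C1 keeps the ester group, and C6 keeps its hydrogen.

Three questions stand open. Where along the path does the transition state lie? How high is the barrier? And do C8-C6 and O2-C1 change together, or one after the other?

Before any number enters, the conventions need stating: barriers are counted from the complex of the two partners; unless something else is named they are given in electronic energy, in the gas phase, at B3LYP-D3(BJ)/def2-SVP. For the bonds, the bond orders are of Wiberg's kind, in the IAO basis.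

The path can now be followed from the reactant end toward the product end. Seen whole, the path has a single stage. On the way from the reactant end, the saddle point is the place to look at: the transition state lies at 32% of the stretch of the path in which the bonds change, and judged by how far the bond changes have come, the transition state is early. The calculation assigns this saddle point a barrier in electronic energy above the complex of the two partners at B3LYP-D3(BJ)/def2-SVP in the gas phase that comes to 19.1 kcal/mol. Beside it stands a barrier in electronic energy above the complex of the two partners at ωB97M-V/def2-TZVP//B3LYP-D3(BJ)/def2-SVP in the gas phase that comes to 27.2 kcal/mol.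

Attention now turns to the two new bonds and to the sequence in which they arise. Along the path C8-C6 changes before O2-C1. C8-C6 is half changed at 33% of the stretch of the path in which the bonds change, and O2-C1 is half changed at 64% of that stretch.

At the next point to examine, the two pairs of atoms to compare are C8 with C6 and O2 with C1, and the energy stands beside them. 50% into the stretch of the path in which the bonds change, the electronic energy at B3LYP-D3(BJ)/def2-SVP in the gas phase stands at 13.8 kcal/mol above the complex of the two partners; C8-C6 is 1.68 Å long (bond order 0.80), O2-C1 is 2.30 Å long (0.36).

The look then moves on to the oxygen end of the ring, to the pair O2 and C1, with the pair C8 and C6 still in view. 99% into that stretch the energy stands at -31.1 kcal/mol; C8-C6 is 1.54 Å long (bond order 0.97), O2-C1 is 1.41 Å long (1.00). The point at 99% of that stretch is not the path's end: its energy stands 23.9 kcal/mol above the minimum at the product end of the path. The calculation gives a reaction energy of -55.0 kcal/mol in electronic energy between the minima at the two ends of the path at B3LYP-D3(BJ)/def2-SVP in the gas phase. The def2-SVP basis is too small for the bonds of oxidised sulfur. This step's reaction energy is better taken from ωB97M-V/def2-TZVP, which on the same geometries gives -47.1 kcal/mol.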